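`[CuH:5]<-1(<-[CH:3](Cn2/c(=N\N=C\c3sc(cc3)[N+](=O)[O-])scc2-c2ccc(cc2)Cl)=[CH2:4]1)<-[C:2]1N(c2c(C)cccc2C)C=CN1c1c(cccc1C)C`

Cu5 stays bonded to C2 and to C3 on both sides of the step, and the chain on C3 comes through untouched: a methylene group leads to the nitrogen of a five-membered ring holding sulfur, and that ring bears a chlorophenyl group and an azine arm that ends in a nitro-substituted sulfur ring. The step reads `[CuH:5]<-1(<-[CH:3](Cn2/c(=N\N=C\c3sc(cc3)[N+](=O)[O-])scc2-c2ccc(cc2)Cl)=[CH2:4]1)<-[C:2]1N(c2c(C)cccc2C)C=CN1c1c(cccc1C)C>>[Cu:5]([C@H:3](Cn1c(cs/c1=N/N=C/c1sc(cc1)[N+](=O)[O-])-c1ccc(Cl)cc1)[CH3:4])<-[C:2]1N(C=CN1c1c(C)cccc1C)c1c(cccc1C)C`. In the starting complex Cu5 carries a dixylyl imidazolylidene carbene, and the same copper atom carries the hydride H5 and the alkene C3-C4, held side-on. The coordinates and energies rest on a neural network potential, OrbMol v2; OrbMol v2 was fitted to ωB97M-V/def2-TZVPD, and a small network trained at that level on similar steps corrected both geometries and energies. Of the alkene carbons, C3 carries the chain and C4 is the terminal methylene. As the drawing has it, C4-H5 forms while Cu5-H5 and Cu5-C4 break. What happens here is the shift of a hydride from copper to the end carbon of a bound alkene. After the step C4 is a methyl group on C3, and C3 is the only alkene carbon left on Cu5. This is one step of the cycle, from a complex taken as already formed. The drawing leaves some matters open. Which end of the alkene takes the hydride, and did the calculation choose that end? The direction of addition was fixed by the drawing and not chosen by the calculation, and the direction with Cu5 on C4 is not part of this account. Does the hydride go first to another site, such as the nitro group or the azine arm? Whether the hydride would take another group of the molecule first was not examined. Which spin state applies? All three points were treated as singlets. The shape is read next, beginning with the atoms that move. Before the step Cu5-H5 is 1.57 Å, at the saddle point 1.59 Å, and before the step Cu5-C4 is 2.01 Å, at the saddle point 2.00 Å. C4-H5 is 1.60 Å at the saddle. Around the moving hydrogen, the alkene and the carbene carbon complete the picture. C3-C4 is 1.39 Å before the step and 1.45 Å at the saddle point, and Cu5-C2 is 1.90 Å in the transition state. Bond lengths at the end are not given, as too few were checked. The energies come last. Values are gas-phase electronic energy, counted from the first minimum. The forward direction has an activation barrier of 12.5 kcal/mol. One initial conformer lies behind the barrier. The second minimum sits 23.4 kcal/mol below the first, which leaves a barrier that comes to 35.9 kcal/mol for the way back. Zero-point energy is not part of the electronic energies, while a hydrogen moves in this step.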